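A: The forecaster had the structures and was told which bonds change. It saw none of the calculated numbers. The drawing was this: `c1c2c([C@@H]3C[C@@]4(C[C@H]2C[C@@](C3)(C)C4)[N:9](CCC[CH2:5][Br:7])CC(N)=O)ccc1>>C(C(N)=O)[N+:9]1([C@@]23C[C@@H]4c5ccccc5[C@@H](C[C@@](C4)(C2)C)C3)[CH2:5]CCC1.[Br-:7]`.

B: What can be read off it?

A: N9 carries a polycyclic cage, a carbamoylmethyl group and a four-carbon chain. The chain ends at C5, which bears Br7. N9-C5 forms and C5-Br7 breaks. The product has a five-membered ring.

A: The drawing shows a cyclisation in which an amine displaces bromide from its own chain.

B: How did the forecaster reason toward a barrier?

A: The forecaster reasoned that the neutral reactant would become an ion pair. It reasoned that separating the charges would be the main cost.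

B: Does the chain help?

A: The forecaster thought the tether would hold C5 near N9. It reasoned that the ring geometry would keep nitrogen, carbon and bromine off a straight line, at some cost.

B: And the groups on N9?

A: The forecaster thought the cage would hinder attack and raise the energy. It reasoned that the carbamoylmethyl group would slightly weaken N9 as a nucleophile. The forecaster expected the amide hydrogens to reach toward the departing bromide and ease the barrier. It judged bromide an easier leaving group than chloride. The forecaster concluded that these effects could be balanced into one figure.

B: What about the distances at the transition state?

A: The forecaster expected the carbon-bromine bond to be strongly stretched. It reasoned that charge separation would require close approach of the nitrogen. It expected N9-C5 to stay clearly longer than the final bond.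

B: What does the calculation say?

A: The neural network potential OrbMol v2 supplied the energies and structures. Numbers mean gas-phase electronic energy, counted from the path's first minimum, save where noted.

B: What is the barrier?

A: The computation gives a 31.8 kcal/mol barrier. The blind guess of 22.0 kcal/mol for the barrier ended up 9.8 kcal/mol too low. The barrier is that of a single starting conformer.

B: And the energy of the whole step?

A: The two sides differ by a -1.9 kcal/mol reaction energy from one end of the path to the other, the products staying together as an ion pair.

B: What do the bonds look like at the saddle point?

A: The bond orders are Wiberg's, from GFN2-xTB. The computed structure shows a bond order of 0.33 for N9-C5 at the saddle and a bond order of 0.54 for C5-Br7.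

B: Now the breaking bond in distances.

A: The computed geometries have C5-Br7 measuring 1.95 Å at the reactant end and a C5-Br7 distance of 2.51 Å at the saddle. The forecast of 2.60 Å for C5-Br7 lay 0.09 Å too long.

B: And the forming bond?

A: The optimised geometries show an N9-C5 separation of 1.53 Å at the product end of the path and an N9-C5 distance of 2.06 Å at the saddle. The forecast of 2.05 Å for N9-C5 lay 0.01 Å too short. The potential mimics ωB97M-V with def2-TZVPD.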